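`O=[C:6]=[CH:1]Br.COc1ccccc1[CH:9]=[O:8]>>COc1ccccc1[C@H:9]1[C@@H:1](Br)[C:6](=O)[O:8]1`

`O=[C:6]=[CH:1]Br.FC(F)[CH:9]=[O:8]>>O=[C:6]1[C@H:1](Br)[C@H:9](C(F)F)[O:8]1`

One class holds both reactions shown: taken from left to right as drawn, either one is a [2+2] cycloaddition of a ketene with a carbonyl compound to a beta-lactone.

The 2-methoxyphenyl member and the difluoromethyl member have the same partner on the left-hand side: bromoketene, in which C1 carries the bromine and is doubly bonded to C6, and C6 is doubly bonded to its own oxygen. The other molecule on the left-hand side is an aldehyde with C9 doubly bonded to O8, a different aldehyde in each member. One molecule stands on the right-hand side of each reaction. It has two bonds that the left-hand side lacks, C1-C9 and C6-O8, and these close a four-membered ring of C1, C9, O8 and C6. C1-C6 drops to a single bond, and so does C9-O8; both stay in the ring. The one group changed is the substituent on C9. In the 2-methoxyphenyl member, C9 bears a benzene ring through one ring carbon, and the methoxy group stands on the neighbouring ring carbon, further off from C9. In the difluoromethyl member, C9 bears a carbon with two fluorines and one hydrogen. On both sides of each reaction the group sits directly on C9, an atom whose bonds change.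

Neither the kind of energy nor the medium changes: each number is an electronic reaction energy in the gas phase; one definition serves both members: right-hand side less left-hand side, taken between the separate, relaxed molecules of the two sides; the four numbers rest on the structures optimised at B3LYP-D3(BJ)/def2-SVP; lower means more negative or less positive, and a lower member is named only where the two differ by more than 1.0 kcal/mol.

At B3LYP/def2-SVP the 2-methoxyphenyl member shows a reaction energy of -26.2 kcal/mol, the difluoromethyl member one of -33.8 kcal/mol, so that the difluoromethyl member lies 7.6 kcal/mol lower.

The reaction energies at B3LYP-D3(BJ)/def2-SVP are -33.6 kcal/mol (the 2-methoxyphenyl member) and -38.9 kcal/mol (the difluoromethyl member), so that the difluoromethyl member lies 5.3 kcal/mol lower.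

On paper, the difluoromethyl member's reaction forwards and the 2-methoxyphenyl member's backwards add up to an exchange, whose energy is the difluoromethyl member's reaction energy less the 2-methoxyphenyl member's.

The shifts from B3LYP/def2-SVP to B3LYP-D3(BJ)/def2-SVP are -7.4 kcal/mol (the 2-methoxyphenyl member) and -5.1 kcal/mol (the difluoromethyl member): the difference goes from -7.6 kcal/mol to -5.3 kcal/mol, a change of 2.3 kcal/mol.

The count for this class covers 461 pairs built from 357 reactions: the median shift of a reaction energy is 5.4 kcal/mol in size, the median change of a difference 0.9 kcal/mol; eight in ten differences change by 1.5 kcal/mol or less; 396 pairs can be ranked at B3LYP/def2-SVP, and at B3LYP-D3(BJ)/def2-SVP the ranking is unchanged in 379, reversed in none and lost, as too close, in 17; that count includes this pair.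

In the case of one more pair from this class, no correction is applied: the difference at B3LYP/def2-SVP is taken over at B3LYP-D3(BJ)/def2-SVP, and eight times out of ten that misses by 1.5 kcal/mol or less; of the 396 ranked pairs the ranking survives in 379; for a single reaction energy the median shift is 5.4 kcal/mol, two times the difference's 0.9 kcal/mol or more; the counts compare one setting with the other and give no verdict on either level.

Carried over unchanged, this pair's difference would be off by 2.3 kcal/mol, outside the 1.5 kcal/mol allowed; the ranking is the same both times: the difluoromethyl member lies lower at B3LYP/def2-SVP and at B3LYP-D3(BJ)/def2-SVP.

How often such an estimate holds was counted on some computed cases of the class; for further cases it may hold less often.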